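`CNC[CH2:3][CH2:14][OH:4]` is the starting molecule of the first reaction, and `[H]/[N:11]=[C:12](\[NH:5]C)[CH:8]1[CH2:6][CH:7]1C` is the starting molecule of the second.

The first reaction starts from an open chain. A methyl group sits on a nitrogen that also carries one hydrogen, and from this nitrogen a run of three carbons leads to a hydroxyl group. The molecule is a secondary amine at one end and a primary alcohol at the other. The labels mark the alcohol end. O4 is the hydroxyl oxygen, C14 the carbon that bears it, H14 one of the two hydrogens on C14, and C3 the methylene carbon next to C14.

What becomes of the chain is seen in its products, `[H]/[O+:4]=[C-:14]\[H]` and `CNC[CH3:3]`. C14-C3 breaks, and the chain parts into two molecules. C14-H14 breaks too, and C3-H14 forms: the hydrogen crosses the very bond that is parting. C3 becomes a methyl group, and the nitrogen fragment is a complete ethyl methyl amine. The other fragment keeps C14, its remaining hydrogen and the hydroxyl group. C14-O4 rises to a double bond, drawn with a positive formal charge on O4 and a negative one on C14. One bond forms and two break. At the saddle point three of the four named atoms form a ring, and a bond that changes lies outside it.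

The second reaction starts from an amidine that hangs on a small ring. C12 is the central carbon of the amidine. It is doubly bonded to N11, which carries one hydrogen, singly bonded to N5, which carries a hydrogen and a methyl group, and singly bonded to C8. The molecule holds a three-membered carbon ring. Its members are C8, C6 and C7; C6 is a methylene carbon and C7 bears a methyl group.

Its products are `C[NH:5][CH:8]=[C:12]=[NH:11]` and `C[CH:7]=[CH2:6]`. C8-C7 breaks and C8-C6 breaks, and the ring is gone. C7-C6 rises to a double bond, and C6, C7 and the methyl group depart as propene. At the amidine carbon the methylamino group changes place: N5-C12 breaks and C8-N5 forms, a move from one carbon to its neighbour. C8-C12 rises to a double bond. In the product C12 is drawn with two double bonds, one to C8 and one to N11, and C8 carries its hydrogen and the methylamino group. One bond forms and three break.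

Read off the drawings, the two have points in common. In each, something moves from one carbon to the carbon next to it, and in each a small unsaturated fragment is set free. The differences are many. What moves is a hydrogen atom in the amino alcohol and a nitrogen with its methyl group in the amidine. The two carbons between which the hydrogen moves part company, while the two carbons between which the nitrogen moves stay joined and are drawn with a double bond at the end. One starting molecule is a chain with an oxygen at the reacting end and a nitrogen that only looks on; the other has a ring, two nitrogens at the reacting centre, and a double bond from the start. Formal charges are drawn in a product of the chain cleavage alone.

For the chain cleavage and the ring cleavage, one or more of the bonds that form or break in the first reaction end at a hydrogen atom, in the second reaction none does; both start from one molecule and end as more than one.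

The level is ωB97M-V/def2-TZVP on geometries from B3LYP-D3(BJ)/def2-SVP in the gas phase throughout; each barrier is counted from the minimum at the reactant end of the path. A frequency calculation at B3LYP-D3(BJ)/def2-SVP gives the zero-point and thermal terms; the temperature is 298.15 K.

The barrier of the first reaction, kind by kind, in kcal/mol: 85.8 (electronic energy), 80.9 (with zero-point energy), 81.0 (enthalpy), 80.9 (free energy, harmonic, 1 atm), 80.9 (free energy, low modes after Grimme, 1 M). For the second reaction, in kcal/mol: 90.2 in electronic energy, 85.6 with zero-point energy, 86.4 as an enthalpy, 84.7 as a free energy (harmonic, 1 atm), 84.7 as a free energy (low modes after Grimme, 1 M).

Moving the standard state from 1 atm to 1 M leaves both free-energy barriers as they are: in each reaction one species goes in and one saddle point comes out. The low modes' treatment after Grimme moves the first reaction's barrier by 0.0 and the second's by 0.0 kcal/mol in the last step, apart from the standard state.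

Between the amino alcohol's cleavage and the amidine's, the calculation finds that the first reaction's barrier less the second's is -4.4 kcal/mol in electronic energy and -3.8 kcal/mol in free energy (low modes after Grimme, 1 M): the gap moves by no more than 1.0 kcal/mol.

Hydrogen H14 goes from carbon C14 to carbon C3, and among the 830 reactions from one molecule, where a hydrogen goes from carbon to carbon, the zero-point step has a median of -3.7 and its first and last tenth at -5.2 and -2.7 kcal/mol: the first reaction's, -4.9 kcal/mol, lies between these two tenths. Carbon and nitrogen atoms alone trade partners in the amidine: -4.6 kcal/mol is the second reaction's zero-point step; the 5,257 reactions from one molecule with no hydrogen among the atoms whose bonds form or break have a median of -1.9, with the first tenth at -3.3 and the last at -0.8 kcal/mol: it lies below the first.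

For the hydrogen shift and the ring cleavage side by side, zero-point energy shifts the first reaction's barrier by -4.9 and the second's by -4.6 kcal/mol: the two steps are about the same. With the bonds to hydrogen counted off the two starting drawings, the first reaction has eleven modes above 2,500 cm-1 in the reactant and ten at the saddle point; the second has twelve and twelve; in both the first count equals the number of bonds to hydrogen atoms. Across the chain cleavage and the ring cleavage, of the two zero-point steps the modes above 2,500 cm-1 give -4.8 in the first reaction and 0.0 kcal/mol in the second, 4.8 kcal/mol apart, the lower in the first reaction; all other modes together give -0.1 in the first and -4.6 kcal/mol in the second. Looking beyond the amino alcohol and the amidine, in 78 of 100 pairs of this kind the zero-point step is the lower where a hydrogen is among the atoms whose bonds form or break; in this pair the two steps are about the same.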